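The bonds to be made and broken are read from the labelled atoms of the reaction as drawn: `C[Si](C)(C)/[C:5]([CH:3]=[CH2:4])=[CH:8]/[C:2](C)=[C:6]=O>>C[Si](C)(C)[C:5]1=[CH:3][CH2:4][C:6](=O)[C:2](C)=[CH:8]1`. As drawn, from left to right, this step is a six-electron ring closure of a dienylketene to a cyclohexa-2,4-dienone.

One bond forms, C6-C4, and no bond breaks. Reactant and product are isomers. The reactant holds an open chain of six carbons, running C4, C3, C5, C8, C2, C6, with an oxygen on C6 beyond the chain. Three carbon-carbon double bonds stand in this chain: C3-C4, C8-C5 and C6-C2. C4 and C6 stand at the two ends of the chain and share no bond. C4 is the methylene end of a vinyl group and bears two hydrogens. C6 is the ketene carbon, doubly bonded to C2 on one side and to the oxygen on the other, and it bears no hydrogen. C3 carries one hydrogen and joins the vinyl group to C5. C5 bears the trimethylsilyl group, C8 carries one hydrogen, and C2 bears a methyl group. Across the double bond between C5 and C8, as drawn, C3 and C2 stand on the same side and the trimethylsilyl group stands on the other.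

As C6-C4 forms, C3-C4 drops to a single bond and C5-C3 rises to a double bond. C8-C5 drops to a single bond and C2-C8 rises to a double bond. C6-C2 drops to a single bond. What is new in the product is a six-membered ring of carbons, closed by C6-C4, in which C6 is a ketone carbon and C4 a ring methylene.

B3LYP-D3(BJ)/def2-SVP for energies, geometries and harmonic frequencies alike, an ideal gas at 298.15 K and 1 atm; in this class one molecule passes through the saddle point, and barriers count from the reactant at its lowest located minimum. Added here are the changes in zero-point energy and thermal enthalpy and the entropy term, which is minus the temperature times the change in entropy. This reaction's barrier: 6.3 kcal/mol in electronic energy, 7.1 kcal/mol in free energy; the correction is +0.8 kcal/mol. By itself the entropy term is +1.8 kcal/mol: on one molecule's way to the saddle point, translation and nearly all rotation stay as they were. Four in five of 66 counted reactions of the class show a correction from +0.7 kcal/mol to +2.1 kcal/mol, median +1.3 kcal/mol; here it lies inside that range. For a further reaction of the class: its electronic barrier plus 1.3 kcal/mol, margin 0.8 kcal/mol: enough in at least four of five counted reactions. Here: 7.6 kcal/mol by the sum, 7.1 kcal/mol by the calculation: 0.5 kcal/mol apart, inside the margin.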